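Notes to self on a carbon shift, read from the drawing before any energies. The reactant is `N[CH2:1][CH2:4][C-:2]=[N+:6]=[N:9]O` and the product is `N[CH2:1][C:2](/[N:6]=[N:9]\O)=[CH2:4]`.

What sits where. C1 is a methylene that carries the amino group and is bonded to C4. C4 is a second methylene, bonded to C2. C2 has the formal negative charge and is drawn with a double bond to N6. N6 has the formal positive charge and is drawn with a double bond to N9, and N9 carries the hydroxyl group. In the product C1 still holds its amino group, but it is now attached to C2. C4 has turned into a terminal methylene end.

Bonds, then. C1-C2 forms. C1-C4 breaks. C2-C4 rises to a double bond. C2-N6 drops to a single bond. The aminomethyl group moves from one carbon to its neighbour, so the three reacting carbons C1, C2 and C4 make up a ring of three atoms at the transition state.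

Open questions for the walk along the path. Where in the bond-changing stretch does the transition state lie? How high is the climb? Do the two bonds to C1 change together or one after the other?

Conventions, said once: the level is B3LYP-D3(BJ)/def2-SVP in the gas phase and the energies are given in electronic energy, unless something else is named; a barrier is counted from the minimum at the reactant end of the path; bond orders are Wiberg bond orders in the IAO basis.

Now follow C1, the migrating carbon, and keep an eye on its two partners, C4 on the old side and C2 on the new side. The thing to check in the middle region is how C1 is held between them: at 49% of the stretch of the path in which the bonds change the electronic energy at B3LYP-D3(BJ)/def2-SVP in the gas phase is 36.6 kcal/mol above the minimum at the reactant end of the path, with C1-C2 at 2.20 Å (bond order 0.24), C1-C4 at 2.22 Å (0.39).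

Where is the top? The calculation places it close by: the transition state comes at 55% of the stretch of the path in which the bonds change. For the height, the calculation gives a 37.3 kcal/mol barrier in electronic energy above the minimum at the reactant end of the path at B3LYP-D3(BJ)/def2-SVP in the gas phase. With the energy redone on the same geometry, it gives a 39.3 kcal/mol barrier in electronic energy above the minimum at the reactant end of the path at ωB97M-V/def2-TZVP//B3LYP-D3(BJ)/def2-SVP in the gas phase.

Past the top, look again at the same two distances from C1 and at what bond order each contact holds on the product side: at 77% of the stretch of the path in which the bonds change the electronic energy at B3LYP-D3(BJ)/def2-SVP in the gas phase is 24.6 kcal/mol above the minimum at the reactant end of the path, with C1-C2 at 1.94 Å (bond order 0.66), C1-C4 at 2.39 Å (0.09).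

That leaves the question of sequence for the two bonds to C1, and the calculation finds that along the path C1-C4 changes before C1-C2.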